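Start with what the drawings show. `O=[C:9]=[CH:3]F` and `O=[C:9]=[CH:3]Cl` are two ketenes, and each meets the aldehyde `[O:7]=[CH:5]C(F)F`. The one thing that differs between the two reactions is the halogen on C3: fluorine in the fluoro member, chlorine in the chloro member. That places the change directly on a reacting atom. C3 carries the halogen and one hydrogen, and it is bonded to the central ketene carbon C9. The aldehyde carbon C5 carries a hydrogen and the difluoromethyl group. Two bonds form: C3-C5 and C9-O7. C3-C9 and C5-O7 each drop to a single bond. The product `O=[C:9]1[O:7][C@H:5](C(F)F)[C@H:3]1F` and its chloro twin `O=[C:9]1[O:7][C@H:5](C(F)F)[C@H:3]1Cl` each contain a four-membered lactone ring. The halogen stays on C3 throughout, and in the product C3 is bonded to both C9 and C5.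

From the structures alone, the forecaster pictured negative charge gathering on C3 as the ring closes. It reasoned that fluorine would push lone-pair density onto that carbon, and that this repulsion would raise the barrier. The forecaster reasoned that chlorine would donate less and would hold charge on the neighbouring carbon better. The forecaster concluded that the chloro member would have the lower barrier, and it guessed how wide the gap would be.

Energies are given in electronic energy at ωB97M-V/def2-TZVP//B3LYP-D3(BJ)/def2-SVP in the gas phase, unless something else is named, and a barrier is counted from the separated molecules. The blind forecast that the chloro member would have the lower barrier does not hold: the barrier in electronic energy above the separated molecules at ωB97M-V/def2-TZVP//B3LYP-D3(BJ)/def2-SVP in the gas phase for the chloro member, 16.4 kcal/mol, is higher than that for the fluoro member, 11.3 kcal/mol. Going from the fluoro member to the chloro member, the barrier in electronic energy above the separated molecules at ωB97M-V/def2-TZVP//B3LYP-D3(BJ)/def2-SVP in the gas phase of the chloro member lies 5.1 kcal/mol above that of the fluoro member. On the width of that gap, the blind forecast of 2.0 kcal/mol for the gap by which the chloro member would lie below the other, both barriers taken in electronic energy above the separated molecules at ωB97M-V/def2-TZVP//B3LYP-D3(BJ)/def2-SVP in the gas phase, came out 7.1 kcal/mol too large.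

Now the transition states, one bond at a time. The bond orders are of Wiberg's kind, in the IAO basis, at B3LYP-D3(BJ)/def2-SVP. The halogen sits on C3. The bond to ask about next is C3-C5. The share of its change in bond order that C3-C5 has made at the transition state of the fluoro member, 27%, is smaller than that at the transition state of the chloro member, 33%. Turning to the other new bond and to the pair as a whole, the two members are about the same in the mean share of their change in bond order that the two forming bonds have made and the share of its change in bond order that C9-O7 has made, all at the transition state.

How evenly do the two new bonds change? The synchronicity at the transition state of the chloro member, 0.92, is smaller than that at the transition state of the fluoro member, 0.98. Within the fluoro member, C3-C5 and C9-O7 are about equally far along at the transition state of the fluoro member. As for the place of the saddle point on the path, the transition state is early in both members.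

What about the finished rings? For the two lactones, the reaction energy in electronic energy between the separate, relaxed molecules of the two sides at ωB97M-V/def2-TZVP//B3LYP-D3(BJ)/def2-SVP in the gas phase for the fluoro member, -48.6 kcal/mol, is lower than that for the chloro member, -41.6 kcal/mol.

For a second reading of the two barriers, taken from the method that supplied the geometries, the barrier in electronic energy above the separated molecules at B3LYP-D3(BJ)/def2-SVP in the gas phase for the chloro member, 11.9 kcal/mol, is higher than that for the fluoro member, 7.1 kcal/mol.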